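Student: What happens when these two molecules meet, and what does it cost them?

Tutor: Let us start from the drawing: `C[C:9]#[N+:8][CH2-:5].C/[N:7]=[CH:2]/CCC#N>>C[C:9]1=[N:8][CH2:5][N:7](C)[C@H:2]1CCC#N`. C9 carries a methyl group and is triply bonded to N8, which bears a formal positive charge. N8 is also bonded to C5, a methylene end with a formal negative charge. In the second molecule, N7 carries a methyl group and is doubly bonded to C2, and C2 bears a hydrogen and a chain of two methylene groups ending in a cyano group. Partner A is `[CH2-:5][N+:8]#[C:9]C`, which bears C5, N8 and C9, and partner B is `C/[N:7]=[CH:2]/CCC#N`, which bears C2 and N7. As drawn, from left to right, this step is a 1,3-dipolar cycloaddition of a nitrile ylide to an imine.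

Two bonds form, C9-C2 and C5-N7, while C2-N7 drops to a single bond and N8-C9 drops from a triple to a double bond. The product is drawn with a five-membered ring. In that ring N8 stands between C9 and C5, and N7 stands between C5 and C2. Do the new bonds form in one event, and how long are they at the saddle point?

One convention for what comes: the charges are IAO charges and the bond orders are of Wiberg's kind, in the IAO basis, at B3LYP-D3(BJ)/def2-SVP. The path has a single stage, and along the path C9-C2 and C5-N7 change together. The optimised saddle point has a single imaginary frequency of 294i cm-1. Its geometry has C9-C2 at 2.30 Å and C5-N7 at 2.41 Å at the transition state. Compare a C9-C2 distance of 1.52 Å at the product end of the path and a C5-N7 distance of 1.47 Å.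

How far has each new bond come by then? The saddle point carries C9-C2 with a bond order of 0.28 at the transition state and C5-N7 with a bond order of 0.22. Partner B has C2-N7 with a bond order of 1.66. C9-C2 has covered 29% of the way to its product bond order, and C5-N7 has covered 22% of the way to its product bond order. The two forming bonds have made 25% of their change in bond order on average, and this is an early transition state.

Does charge move between the partners, and in which direction? Partner A has given up 0.17 e of charge at the transition state, and partner B has taken up 0.17 e of charge at the transition state.

Now for energies. The level is ωB97M-V/def2-TZVP//B3LYP-D3(BJ)/def2-SVP in the gas phase and the energies are given in electronic energy, unless something else is named; a barrier is counted from the separated molecules. What does it cost to bend each partner into shape? The electronic distortion energy of partner A at B3LYP-D3(BJ)/def2-SVP in the gas phase, 11.0 kcal/mol, is larger than that of partner B, 7.5 kcal/mol. Against these costs stands an electronic interaction energy of -15.3 kcal/mol between the two distorted partners at the transition state at B3LYP-D3(BJ)/def2-SVP in the gas phase.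

How high is the barrier, then? The calculation gives a barrier of 5.3 kcal/mol in electronic energy above the separated molecules at ωB97M-V/def2-TZVP//B3LYP-D3(BJ)/def2-SVP in the gas phase.

And where does the step end? It ends with a -68.0 kcal/mol reaction energy in electronic energy between the separate, relaxed molecules of the two sides at ωB97M-V/def2-TZVP//B3LYP-D3(BJ)/def2-SVP in the gas phase.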